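`COC(OC)[C:8]1=[CH:1][C:4](=O)[C@H:9]1F>>COC(OC)/[C:8]([CH:1]=[C:4]=O)=[CH:9]/F`

`O=[C:4]1[CH:1]=[C:8](c2ccncc2)[C@@H:9]1F>>O=[C:4]=[CH:1]/[C:8](c1ccncc1)=[CH:9]\F`

The two reactions shown share their class: either one, taken from left to right as drawn, is an electrocyclic ring opening of a cyclobutenone to a vinylketene.

Same core in both members: the left-hand side is a four-membered ring ketone with one ring double bond and a fluorine on a ring carbon. Going by the labels, the ring runs C1, C4, C9, C8 and back to C1. C4 is the carbonyl carbon, and C9 carries the fluorine and a hydrogen. The right-hand side is an open chain, with the oxygen on C4 at one end and the fluorine on C9 at the other, and C1 and C8 in between. The bond changes are the same for both members. C4-C9 breaks, and that opens the ring. C4-C1 rises to a double bond, so C4 has two double bonds on the right-hand side, one to oxygen and one to C1. C8-C9 rises to a double bond. C1-C8 drops to a single bond. The one changed group is on C8. In the dimethoxymethyl member it is a carbon bearing two methoxy groups and a hydrogen; in the 4-pyridyl member it is a pyridine ring joined through the carbon opposite its nitrogen. On both sides it is attached to C8, directly on an atom whose bonds change.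

Two reaction energies within 1.0 kcal/mol of each other are too close to call; otherwise the more negative one is named as the lower; both reaction energies are defined alike: the difference between the reactant and the product, each at its lowest located minimum, with the left-hand side subtracted; reactants and products keep their gas-phase structures, and the solvent model is applied to these in a single-point calculation; the level B3LYP-D3(BJ)/def2-SVP and electronic energy are common to the four reaction energies.

In the gas phase the reaction energy of the dimethoxymethyl member is -9.2 kcal/mol and that of the 4-pyridyl member -3.7 kcal/mol: a difference of 5.5 kcal/mol, and the dimethoxymethyl member lies lower.

The dimethoxymethyl member has a reaction energy of -6.0 kcal/mol in a conductor-like polarizable continuum model of acetonitrile, the 4-pyridyl member one of -1.1 kcal/mol, so that the dimethoxymethyl member lies 4.9 kcal/mol lower.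

Subtracting the dimethoxymethyl member's reaction energy from the 4-pyridyl member's gives the energy of a formal exchange: the 4-pyridyl member's reaction forwards, the dimethoxymethyl member's backwards.

The shifts from the gas phase to the conductor-like model of acetonitrile are +3.2 kcal/mol (the dimethoxymethyl member) and +2.6 kcal/mol (the 4-pyridyl member); the difference reads +5.5 kcal/mol in the gas phase and +4.9 kcal/mol in the conductor-like model of acetonitrile and so changes by 0.6 kcal/mol.

Within the class (275 counted pairs from 256 reactions), the median sizes are 1.8 kcal/mol for the shift of a reaction energy and 0.5 kcal/mol for the change of a difference; in eight pairs out of ten the change stays at 1.0 kcal/mol or less; of 198 pairs with a lower member in the gas phase, that member is still the lower in the conductor-like model of acetonitrile in 184, the other one in none, and the call is too close in 14; that count includes this pair.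

If a further pair from the class is to be judged, the difference in the conductor-like model of acetonitrile can be put equal to the one in the gas phase, a rule that is off by 1.0 kcal/mol or less eight times out of ten; the lower member stays the lower in 184 of 198 pairs that can be ranked; for a single reaction energy the median shift is 1.8 kcal/mol, two times the difference's 0.5 kcal/mol or more; agreement between the two settings is counted; the accuracy of the continuum model is a separate matter.

Held against that rule, this pair's difference changes by 0.6 kcal/mol, within the rule's 1.0 kcal/mol; and the dimethoxymethyl member keeps the lower reaction energy from the gas phase to the conductor-like model of acetonitrile.

How often such an estimate holds was counted on some computed cases of the class; for further cases it may hold less often.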